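In `[CH2:2]=[NH+:7][CH2-:1].CC(C)(C)O/[CH:8]=[CH:6]/C>>CC(C)(C)O[C@@H:8]1[CH2:1][NH:7][CH2:2][C@H:6]1C` the alkene carbon C8 carries a tert-butoxy group, attached through its oxygen, and the alkene carbon C6 carries a methyl group. In `[CH2:2]=[NH+:7][CH2-:1].COC(OC)/[CH:8]=[CH:6]/C>>COC(OC)[C@@H:8]1[CH2:1][NH:7][CH2:2][C@H:6]1C` C6 again carries the methyl group, while C8 carries a dimethoxymethyl group, attached through its central carbon. The dipole `[CH2:2]=[NH+:7][CH2-:1]` is the same in both reactions, with C1 and C2 as its two carbon ends and N7 between them. As drawn, two bonds form, C2-C6 and C1-C8, and a ring of five atoms closes through C1, N7, C2, C6 and C8. C6-C8 drops to a single bond, and C2-N7 drops to a single bond. The one change between the reactions is the group on C8, an atom that gains a bond, and C6, the atom beside it, gains the other new bond. What does exchanging this group do to the barrier? The setting, unless another is named: electronic energy, ωB97M-V/def2-TZVP//B3LYP-D3(BJ)/def2-SVP, the gas phase, with a barrier measured from the separated molecules. For the two members, from the dimethoxymethyl member to the tert-butoxy member the barrier in electronic energy above the separated molecules at ωB97M-V/def2-TZVP//B3LYP-D3(BJ)/def2-SVP in the gas phase goes up by 3.1 kcal/mol, from -0.5 kcal/mol to 2.6 kcal/mol.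

How do the transition states compare? Bond orders are Wiberg bond orders in the IAO basis, at B3LYP-D3(BJ)/def2-SVP. The bond to inspect at this point is C1-C8, on the carbon that bears the changed group. There, the share of its change in bond order that C1-C8 has made at the transition state of the dimethoxymethyl member, 20%, is smaller than that at the transition state of the tert-butoxy member, 29%. At C6, beside the changed carbon, the share of its change in bond order that C2-C6 has made at the transition state of the dimethoxymethyl member, 20%, is smaller than that at the transition state of the tert-butoxy member, 28%. How do the two new bonds stand against each other within each member? At the transition state of the tert-butoxy member, C1-C8 and C2-C6 are about equally far along, and at the transition state of the dimethoxymethyl member, C2-C6 and C1-C8 are about equally far along. For the pair of bonds, the mean share of their change in bond order that the two forming bonds have made at the transition state of the dimethoxymethyl member, 20%, is smaller than that at the transition state of the tert-butoxy member, 28%. On the position along the path, the transition state is early in both members. As for how evenly the two bonds change, the synchronicity at the transition state of the dimethoxymethyl member, 0.98, and that at the transition state of the tert-butoxy member, 0.99, are about the same. The step ends at `C[C@@H]1CNC[C@H]1OC(C)(C)C` and `COC(OC)[C@@H]1CNC[C@H]1C`, and the reaction energy in electronic energy between the separate, relaxed molecules of the two sides at ωB97M-V/def2-TZVP//B3LYP-D3(BJ)/def2-SVP in the gas phase for the tert-butoxy member, -71.3 kcal/mol, is higher than that for the dimethoxymethyl member, -74.1 kcal/mol. Finally, the barrier in electronic energy above the separated molecules at B3LYP-D3(BJ)/def2-SVP in the gas phase for the tert-butoxy member, 0.7 kcal/mol, is higher than that for the dimethoxymethyl member, -2.9 kcal/mol.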